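`C=C[O:9][C:5](=O)[C:1]#[CH:3]>>C=C[O:9][c:1]1[cH:3][c:5]1=O`

What happens to the charge on O9, the ester oxygen that carries the vinyl group, on its way from one carbon to another?

As drawn, the reactant is a vinyl ester of an alkynyl acid: the carbonyl carbon C5 holds the oxygen O9 on one side and the alkyne carbon C1 on the other, and C1 is triply bonded to the terminal carbon C3. In the product a ring of three carbon atoms bears the carbonyl group and the vinyloxy group. O9-C1 forms, C5-C3 forms and C5-O9 breaks. The reacting atoms O9, C5, C1 and C3 form a ring of four atoms at the transition state.

Atom by atom, the IAO charge, at B3LYP-D3(BJ)/def2-SVP, in e at the reactant end of the path, then at the transition state, then at the product end: O9 -0.30, -0.41, -0.25; C5 0.51, 0.55, 0.34; C3 -0.14, -0.23, -0.20; C1 -0.09, -0.01, 0.18.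

O9 sits between the vinyl group and the carbonyl carbon C5 in the reactant, and between the vinyl group and the ring carbon C1 in the product. In the calculation, O9 is more negative at the transition state than at either end of the path: by 0.11 e than at the reactant end, by 0.16 e than at the product end.

The four labelled atoms are the ester oxygen, the carbonyl carbon and the two alkyne carbons. Over this set, taken together, the labelled atoms bear more charge, whatever its sign, at the transition state than at either end of the path.

In the order reactant end of the path, transition state, product end, the bonds that change have these Wiberg orders (IAO basis, at B3LYP-D3(BJ)/def2-SVP): O9-C1 0.03, 0.42, 1.11; C5-C3 0.02, 0.09, 1.08; C5-O9 1.02, 0.27, 0.06; C1-C3 2.84, 2.13, 1.56.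

Three of these bonds are drawn on one side of the reaction only, and O9 is an end of two of them. For the computed saddle point, the synchronicity at the transition state is 0.52: it is counted only over the bonds that form or break (O9-C1, C5-C3 and C5-O9), not over those that only change their order, and 1 would mean that all of them have gone through the same share of their change in bond order.

O9-C1 joins the ester oxygen to the inner alkyne carbon, the one that already holds the carbonyl carbon C5. The ester oxygen O9 is one end of this bond. The vibrational analysis adds that the transition state has a single imaginary frequency of 492i cm-1; of the stretching of the three forming and breaking bonds in that mode O9-C1 makes up the largest share, 73%.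

The migration of the vinyloxy group and the closure of the carbon ring belong to the same step. The climb to its saddle point comes out as a 64.6 kcal/mol barrier in electronic energy above the minimum at the reactant end of the path at ωB97M-V/def2-TZVP//B3LYP-D3(BJ)/def2-SVP in the gas phase.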